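I begin with the drawn structures: `c1ccccc1N1CCN(c2ccccc2)[CH:5]1C.c1cc2c(cc1)C([N:7]([O:1])C2=O)=O>>c1cc(ccc1)N1CCN(c2ccccc2)[C:5]1C.c1cc2c(cc1)C(=O)[N:7]([OH:1])C2=O`. The substrate is a five-membered ring with two nitrogens, and each nitrogen bears a phenyl group. C5 lies between the nitrogens and carries a methyl group and H5. The phthalimide oxyl has O1 on N7, and N7 sits between two carbonyl groups. On the right of the arrow, the former H5 sits on O1. So C5-H5 breaks and H5-O1 forms. This is a hydrogen atom transfer to the phthalimide N-oxyl radical.

I take the forecast before any number. The forecaster was shown the structures, the bonds that change, the method and what was asked, but no number. The forecaster reasoned that the radical on C5 would gain from lone-pair donation by both nitrogens. It reasoned that C5-H5 should be unusually weak. The forecaster expected a comparatively strong new oxygen-hydrogen bond and a clearly exothermic step. It expected the electron-poor oxyl to suit the electron-rich carbon, and polar charge transfer should lower the transition state. The forecaster concluded that the intrinsic barrier should be small and the transition state early.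

The forecaster expected the partners to be held together by stacking of their rings and by dipolar contacts. It reasoned that they must partly reorganise for O1 to reach H5 past the methyl group and the phenyl groups. That reorganisation should add to the small intrinsic barrier. For the geometry, the forecaster assumed a hydrogen roughly centred between C5 and O1. It reasoned that the exothermic step should shift H5 toward C5. C5-H5 should be only moderately stretched, and H5-O1 should remain the longer of the two.

Now I need an energy. I fix this once: gas-phase electronic energy is meant, measured from the two partners' complex. Behind both energies and geometries stands the neural network potential OrbMol v2. The potential aims to copy ωB97M-V/def2-TZVPD. Electronic energies were corrected by a small network taught on related steps at the potential's target DFT level.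

What is the barrier? I get a 15.9 kcal/mol barrier. The blind guess of 7.5 kcal/mol for the barrier turned out 8.4 kcal/mol too low. Next I note a 4.8 kcal/mol reaction energy from start to end of the path, with the products still together as one complex. At this level, from complex to complex, the step is uphill, so the guess of a clearly exothermic step did not hold. Only one starting arrangement and conformer of the partners was followed.

Now the bonds. I check the oxyl side with an N7-O1 distance of 1.25 Å at the reactant end of the path, an N7-O1 distance of 1.32 Å at the transition state and an N7-O1 distance of 1.36 Å at the path's end.

The bond to carbon comes next. I write down a C5-H5 distance of 1.10 Å in the path's first minimum. The saddle point has a C5-H5 distance of 1.24 Å. The guess of 1.23 Å for C5-H5 proved 0.01 Å too short.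

One bond remains. The product has H5-O1 at 0.99 Å at the path's product end. The saddle point has H5-O1 of length 1.37 Å. The forecast of 1.32 Å for H5-O1 proved 0.05 Å too short. Electronic energies hold no zero-point energy, and a hydrogen moves in this step.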